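The forecaster thought at once of a hydrogen shift across a diene on seeing `C=C/C=C\CC(F)(F)F` go to `C/C=C\C=C/C(F)(F)F`. In the labelled reaction, `FC(F)(F)[CH2:9]/[CH:6]=[CH:7]\[CH:5]=[CH2:1]>>FC(F)(F)/[CH:9]=[CH:6]\[CH:7]=[CH:5]/[CH3:1]`, H9 sits on C9, the saturated carbon that also carries the trifluoromethyl group. The chain runs from C9 through C6, C7 and C5 to the methylene end C1. H9-C9 breaks and H9-C1 forms. C9-C6 rises to a double bond and C6-C7 drops to a single bond. C7-C5 rises to a double bond and C5-C1 drops to a single bond. With H9 counted in, six atoms take part.

The forecaster reasoned that the geometry drawn at the C6-C7 double bond would let C1 and C9 come within reach of one bridging hydrogen. It pictured H9 lying between the two carbons, and it expected both partial bonds to hydrogen to be stretched beyond their normal length. The forecaster argued that the saddle point should lean a touch toward the reactant side, so that H9-C9 would be the somewhat shorter of the two contacts and H9-C1 the longer one. The forecaster held that the cyclic character of the shift would keep the geometry close to symmetric, and its committed guess for the placement was central.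

For the height of the climb the forecaster assumed the value it associated with the plain pentadiene as a starting point. It thought the trifluoromethyl group would pull electron density from the breaking bond and might loosen it slightly, which should take a little off the barrier. The forecaster reasoned that the group could not stabilise the delocalised array by conjugation, so that the correction should stay small.

Now the calculation, geometry to begin with. H9 starts from an H9-C9 distance of 1.10 Å at the reactant end of the path. At the saddle point the calculation gives lengths of 1.40 Å for H9-C1 and 1.46 Å for H9-C9 at the transition state. The guess that H9-C9 would be the shorter of the two contacts at the saddle point does not hold. To see how the electrons are shared there, a convention is needed: the bond orders are of Wiberg's kind, in the IAO basis and the charges are IAO charges, at B3LYP-D3(BJ)/def2-SVP. The calculation gives H9-C9 with a bond order of 0.43 at the transition state and H9-C1 with a bond order of 0.49. Along the carbon chain it gives C9-C6 with a bond order of 1.34, C6-C7 with a bond order of 1.48 and C7-C5 with a bond order of 1.44, and the methylene end shows C5-C1 with a bond order of 1.38. On the progress of the hydrogen transfer, on average the two forming and breaking bonds stand at 52% of their change in bond order. The calculation also gives a synchronicity of 0.97 at the transition state, and the path has a single stage.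

The question left is what the hydrogen transfer costs. On the convention for energies: what follows is electronic energy at ωB97M-V/def2-TZVP on geometries from B3LYP-D3(BJ)/def2-SVP in the gas phase wherever nothing else is named, with each barrier counted from the minimum at the reactant end of the path. The calculation gives a barrier of 40.2 kcal/mol in electronic energy above the minimum at the reactant end of the path at ωB97M-V/def2-TZVP//B3LYP-D3(BJ)/def2-SVP in the gas phase. For the step as a whole it gives a reaction energy of 3.3 kcal/mol in electronic energy between the minima at the two ends of the path at ωB97M-V/def2-TZVP//B3LYP-D3(BJ)/def2-SVP in the gas phase.

The guesses can now be taken one at a time. On the new bond to hydrogen: the blind forecast of 1.50 Å for H9-C1 at the transition state came out 0.10 Å too long, which counts as a hit. On the bond being given up: the forecast of 1.42 Å for H9-C9 came out 0.04 Å too short, which counts as a hit. On the placement of the saddle point: the blind forecast that the transition state would be central holds: this is a central transition state. On the energy: the blind forecast of 34.0 kcal/mol for the barrier in electronic energy above the minimum at the reactant end of the path at ωB97M-V/def2-TZVP//B3LYP-D3(BJ)/def2-SVP in the gas phase came out 6.2 kcal/mol too low.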